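Two shifts of one acetyl group start from the same ring and part at the carbon that receives it. The ring is that of `C[C:1](=O)[C@:9]1(C)[CH:5]=[CH:8][C:6](c2ccco2)=[CH:3]1`: five carbons, with C9 bearing the methyl group and the acetyl group, whose carbonyl carbon is C1, a double bond between C5 and C8, another between C6 and C3, and the furyl group on C6. C9 has two ring neighbours, C3 and C5, and each of them can take up C1. C3 is bonded directly to C6, the carbon with the furyl group. C5 reaches C6 through C8.

The two paths are named after this difference. One is the shift to the remote carbon, `C[C:1](=O)[C@:9]1(C)[CH:5]=[CH:8][C:6](c2ccco2)=[CH:3]1>>C[C:1](=O)[C@H:5]1[C:9](C)=[CH:3][C:6](c2ccco2)=[CH:8]1`. Here C1-C5 forms and C1-C9 breaks, while C9-C3 and C8-C6 rise to double bonds and C5-C8 and C6-C3 drop to single bonds. The other is the shift towards the group, `C[C:1](=O)[C@@:9]1(C)[CH:5]=[CH:8][C:6](c2ccco2)=[CH:3]1>>C[C:1](=O)[C@H:3]1[C:9](C)=[CH:5][CH:8]=[C:6]1c1ccco1`. Here C1-C3 forms and C1-C9 breaks, while C9-C5 and C6-C8 rise to double bonds and C3-C6 and C8-C5 drop to single bonds. The reactants drawn for the two paths are mirror images, and either enantiomer can take either path. In the product of the shift towards the group, the acetyl group stands on C3, beside the carbon with the furyl group; in that of the shift to the remote carbon it stands on C5.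

Three questions stand open. How far have the forming and the breaking bond come at each transition state? How high is each barrier above the shared reactant? And does either path stand clear of the other?

Begin with the shift to the remote carbon, which carries C1 from C9 to C5. In the optimised structure, C1-C5 at the transition state of the shift to the remote carbon path, 1.94 Å, and C1-C9, 1.94 Å, are about the same. To follow the change in bonding, note that the bond orders are of Wiberg's kind, in the IAO basis, at B3LYP-D3(BJ)/def2-SVP. In these terms, C1-C5 has covered 42% of the way to its product bond order at the transition state of the shift to the remote carbon path, and C1-C9 has covered 56% of the way to its product bond order.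

The shift towards the group carries C1 from C9 to C3. In the computed structure, C1-C3 at the transition state of the shift towards the group path, 1.92 Å, and C1-C9, 1.90 Å, are about the same. For the bonding at this saddle point, C1-C3 has covered 43% of the way to its product bond order at the transition state of the shift towards the group path, and C1-C9 has covered 52% of the way to its product bond order.

With both saddle points reached, the energies come next. Barriers are counted from the reactant at its lowest located minimum; unless something else is named they are given in electronic energy, in the gas phase, at ωB97M-V/def2-TZVP//B3LYP-D3(BJ)/def2-SVP. The barrier in electronic energy above the reactant at its lowest located minimum at ωB97M-V/def2-TZVP//B3LYP-D3(BJ)/def2-SVP in the gas phase on the shift towards the group path, 21.6 kcal/mol, and that on the shift to the remote carbon path, 22.3 kcal/mol, are about the same. On the gap itself, the barrier in electronic energy above the reactant at its lowest located minimum at ωB97M-V/def2-TZVP//B3LYP-D3(BJ)/def2-SVP in the gas phase of the shift to the remote carbon path and that of the shift towards the group path lie 0.7 kcal/mol apart, which counts as about the same. The shift towards the group path and the shift to the remote carbon path lie too close to name a winner.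

What then separates the two saddle points? As for their place along the path, the transition state is central in both paths. For the bond that both paths break, C1-C9 at the transition state of the shift to the remote carbon path, 1.94 Å, is longer than that bond at the transition state of the shift towards the group path, 1.90 Å. In terms of bond order, the share of its change in bond order that C1-C9 has made at the transition state of the shift towards the group path, 52%, and that at the transition state of the shift to the remote carbon path, 56%, are about the same.

The products are different molecules, and the calculation relates each to the reactant: the reaction energy in electronic energy between the separate, relaxed molecules of the two sides at ωB97M-V/def2-TZVP//B3LYP-D3(BJ)/def2-SVP in the gas phase on the shift towards the group path, -4.3 kcal/mol, is lower than that on the shift to the remote carbon path, -2.4 kcal/mol. One further comparison takes the energies at the level used for the geometries: the barrier in electronic energy above the reactant at its lowest located minimum at B3LYP-D3(BJ)/def2-SVP in the gas phase on the shift towards the group path, 18.3 kcal/mol, is lower than that on the shift to the remote carbon path, 19.4 kcal/mol.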